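Notes to self on the ring closure of `N[C:8](C/[C:4](N)=[C:9](/N)O)=[O:1]` to `N[C:8]12C[C:4]1(N)[C:9](N)(O)[O:1]2`.

Bonds to be made: C8-C4 forms and C9-O1 forms. That is the whole list of new bonds. The other two changes sit inside the multiple bonds that supply the atoms. C9-C4 drops to a single bond, and C8-O1 drops to a single bond. The four reacting atoms C8, C4, C9 and O1 make up a ring of four atoms at the transition state.

Reading the drawn reactant: C8 is the amide carbonyl carbon, with O1 as its oxygen and an amino group on it. A methylene group links C8 to C4. C4 carries an amino group and is doubly bonded to C9, which carries an amino group and a hydroxyl group. In the product, C8, the methylene carbon and C4 close a three-membered ring, and C8, C4, C9 and O1 close a four-membered ring that contains the oxygen. The two rings share one edge, the new carbon-carbon bond, so the product is bicyclic.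

Questions I want answered while walking the path. How do the two new bonds stand relative to each other on the way? Where on the path is the top? How high is it?

Conventions, so I do not mix things up later: the level is B3LYP-D3(BJ)/def2-SVP in the gas phase and the energies are given in electronic energy, unless something else is named; a barrier is counted from the minimum at the reactant end of the path. Also, the bond orders are of Wiberg's kind, in the IAO basis and the charges are IAO charges.

Now the walk from the reactant end. At the opening stop the things to look at are the two forming contacts, one carbon to carbon across the methylene bridge and one from the carbonyl oxygen to the carbon that bears the hydroxyl group. In the calculation, at 25% of the stretch of the path in which the bonds change the electronic energy at B3LYP-D3(BJ)/def2-SVP in the gas phase is 30.1 kcal/mol above the minimum at the reactant end of the path, with C8-C4 at 1.89 Å (bond order 0.33), C9-O1 at 2.57 Å (0.02).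

Next thing to look at is the top of the profile, again with both contacts side by side. There, at 69% of that stretch the energy is 60.5 kcal/mol, with C8-C4 at 1.52 Å (bond order 0.83), C9-O1 at 2.05 Å (0.30).

Where does that top sit on the path? According to the calculation, the transition state comes at 69% of the stretch of the path in which the bonds change.

How high is the climb? The calculation gives a barrier of 60.5 kcal/mol in electronic energy above the minimum at the reactant end of the path at B3LYP-D3(BJ)/def2-SVP in the gas phase. Single points on the same geometries give a barrier of 56.8 kcal/mol in electronic energy above the minimum at the reactant end of the path at ωB97M-V/def2-TZVP//B3LYP-D3(BJ)/def2-SVP in the gas phase.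

That leaves the question about the sequence of the two new bonds. By the computed bond orders, along the path C9-O1 lags behind C8-C4.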